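In `N#CC/[CH:4]=[CH:5]/[CH2:9][O:8][CH:2]=[CH2:6]` an oxygen atom, O8, links a vinyl group, C2 and C6, to an allylic methylene, C9. C9 is bonded to C5, and C5 is joined to C4 by a double bond. C4 carries a methylene group that ends in a cyano group; this side chain lies outside the set of reacting atoms. The two terminal positions of the chain C6, C2, O8, C9, C5, C4 are C6 and C4. In the product `N#CC[C@H:4]([CH2:6][CH:2]=[O:8])[CH:5]=[CH2:9]` these two carbons are bonded, and C4 has become a stereocentre bearing the cyanomethyl group, a vinyl group and the chain that ends in an aldehyde. Read from the drawn structures, C6-C4 forms and O8-C9 breaks. C2-O8 rises to a double bond, the carbonyl of the aldehyde, and C9-C5 rises to a double bond, the new terminal alkene. C6-C2 drops to a single bond, and C5-C4 drops to a single bond. At the saddle point the reacting atoms form a ring of six atoms in a boat shape.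

How high does this saddle point stand above the reactant, and how far does the answer depend on the level that evaluates it? A convention comes before any energy: the level is B3LYP-D3(BJ)/def2-SVP in the gas phase and the energies are given in electronic energy, unless something else is named; a barrier is counted from the reactant at its lowest located minimum. The saddle point and the minima on both sides were optimised at that level, and every other level is a single point on those structures. For the rearrangement of the allyl vinyl ether, the barrier in electronic energy above the reactant at its lowest located minimum in the gas phase, always with the saddle point and the minima on both sides as optimised at B3LYP-D3(BJ)/def2-SVP, comes to 32.0 kcal/mol at B3LYP-D3(BJ)/def2-SVP, 39.2 kcal/mol at M06-2X/6-31G(d) and 39.2 kcal/mol at ωB97X-D/def2-SVP.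

How much energy does the step release? The geometry's own level yields a -17.5 kcal/mol reaction energy in electronic energy between the separate, relaxed molecules of the two sides at B3LYP-D3(BJ)/def2-SVP in the gas phase. The next level in the series returns a -17.3 kcal/mol reaction energy in electronic energy between the separate, relaxed molecules of the two sides at M06-2X/6-31G(d)//B3LYP-D3(BJ)/def2-SVP in the gas phase. The remaining level assigns the step a -19.0 kcal/mol reaction energy in electronic energy between the separate, relaxed molecules of the two sides at ωB97X-D/def2-SVP//B3LYP-D3(BJ)/def2-SVP in the gas phase.

What remains is the distance of each single-point barrier from that of the geometry's own level. For the boat saddle point, set against B3LYP-D3(BJ)/def2-SVP, M06-2X/6-31G(d)//B3LYP-D3(BJ)/def2-SVP raises the barrier, counted from the reactant at its lowest located minimum, by 7.3 kcal/mol, both in electronic energy in the gas phase. For the same saddle point, set against B3LYP-D3(BJ)/def2-SVP, ωB97X-D/def2-SVP//B3LYP-D3(BJ)/def2-SVP raises the barrier, counted from the reactant at its lowest located minimum, by 7.2 kcal/mol, both in electronic energy in the gas phase.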